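Start with the groups at the reacting atoms, and keep the drawing in front of you: `[BH3-:9][NH3+:6].C/[N:3]=[CH:5]/CC1CCC1>>[BH2:9][NH2:6].C[NH:3][CH2:5]CC1CCC1`. As drawn, from left to right, this step is a transfer of two hydrogens from an amine borane to an imine.

What sits at boron? B9 carries three hydrogens, H9 among them, and a formal negative charge, and it is bonded to N6. N6 carries three hydrogens too, H6 among them, and a formal positive charge. And the imine `C/[N:3]=[CH:5]/CC1CCC1`? Its nitrogen N3 bears a methyl group and is doubly bonded to C5. C5 carries one hydrogen and a methylene group. That methylene group is bonded to a cyclobutane ring, a ring of four carbons. Now look at the right side, where you find two molecules with no formal charges as drawn: `[BH2:9][NH2:6]`, with two hydrogens on B9 and two on N6, and the amine `C[NH:3][CH2:5]CC1CCC1`. Which bonds are new? H6-N3 forms, and H9-C5 forms. Which are gone? H6-N6 breaks, and B9-H9 breaks. What becomes of the imine's double bond? C5-N3 drops to a single bond. In the amine, N3 holds the methyl group, the former H6 and C5, and C5 holds two hydrogens and the methylene group.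

One set of geometries, optimised at B3LYP-D3(BJ)/def2-SVP, serves both levels; the energies are electronic, in the gas phase; a reaction energy is the difference between the separate, relaxed molecules of the two sides. This step's reaction energy reads -28.5 kcal/mol at M06-2X/def2-TZVP and -27.3 kcal/mol at ωB97M-V/def2-TZVP; that is a shift of +1.2 kcal/mol. In this class, with 127 steps counted, shifts run from +0.8 kcal/mol to +1.6 kcal/mol in eight cases of ten, with a median of +1.2 kcal/mol; among those counted, this step lies inside that span. Given a further step of the class, the reaction energy at ωB97M-V/def2-TZVP is estimated as the one at M06-2X/def2-TZVP plus 1.2 kcal/mol, with a margin of 0.4 kcal/mol, that span's farthest reach from its median; the margin is on the shift between the two levels alone, not on how accurate either level is. Worked on this step, -28.5 kcal/mol plus 1.2 kcal/mol makes -27.3 kcal/mol: the value at ωB97M-V/def2-TZVP, to the tenth.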